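As drawn, the molecule `[CH2:6]=[N+:2](C)[N-:3]C(C)=O` carries an acetyl group on N3 and a methyl group on N2, and it ends in the methylene carbon C6. Two alkenes meet it in this comparison: `[CH2:8]=[CH:1]C` in the methyl member and `[CH2:8]=[CH:1][N+](=O)[O-]` in the nitro member. In each alkene, C8 is the bare methylene end and C1 bears the group that varies. Both reactions form C6-C8 and N3-C1, and a ring closes through N2. The one change therefore sits directly on a reacting atom, C1, which gains a bond to N3. Nothing else in the two pairs of partners differs.

The forecaster reasoned that the interaction that should count runs from a filled orbital of the nitrogen partner into the empty orbital of the alkene. The forecaster judged that a methyl group on C1 would do little for that interaction. It reasoned that a nitro group on C1 would pull the empty orbital down in energy and strengthen the interaction. The forecaster concluded that the nitro member would have the lower barrier. It guessed the size of the gap between the two members as well.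

Energies are given in electronic energy at ωB97M-V/def2-TZVP//B3LYP-D3(BJ)/def2-SVP in the gas phase, unless something else is named, and a barrier is counted from the separated molecules. The blind forecast that the nitro member would have the lower barrier holds: the barrier in electronic energy above the separated molecules at ωB97M-V/def2-TZVP//B3LYP-D3(BJ)/def2-SVP in the gas phase for the nitro member, 6.2 kcal/mol, is lower than that for the methyl member, 11.2 kcal/mol. The blind forecast of 8.0 kcal/mol for the gap by which the nitro member would lie below the other, both barriers taken in electronic energy above the separated molecules at ωB97M-V/def2-TZVP//B3LYP-D3(BJ)/def2-SVP in the gas phase, came out 3.0 kcal/mol too large. Going from the methyl group to the nitro group on C1, the barrier in electronic energy above the separated molecules at ωB97M-V/def2-TZVP//B3LYP-D3(BJ)/def2-SVP in the gas phase of the nitro member lies 5.0 kcal/mol below that of the methyl member.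

What the structures leave open is how far each bond has come at the transition state, which is exo in both members. Bond orders are Wiberg bond orders in the IAO basis, at B3LYP-D3(BJ)/def2-SVP. The forming bond that ends on the changed atom is N3-C1. The share of its change in bond order that N3-C1 has made at the transition state of the nitro member, 17%, is smaller than that at the transition state of the methyl member, 25%. The other forming bond, C6-C8, ends on C8, the neighbour of the changed atom. The two members are about the same in the mean share of their change in bond order that the two forming bonds have made and the share of its change in bond order that C6-C8 has made, all at the transition state. At the transition state of the nitro member, N3-C1 is less advanced than C6-C8. How evenly do the two forming bonds change? The synchronicity at the transition state of the methyl member, 0.82, is larger than that at the transition state of the nitro member, 0.65. Along the path, the transition state is early in both members.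

The end of the step is the remaining point of comparison: the reaction energy in electronic energy between the separate, relaxed molecules of the two sides at ωB97M-V/def2-TZVP//B3LYP-D3(BJ)/def2-SVP in the gas phase for the nitro member, -52.5 kcal/mol, is lower than that for the methyl member, -50.9 kcal/mol. A second pair of barriers comes from the geometry calculations: the barrier in electronic energy above the separated molecules at B3LYP-D3(BJ)/def2-SVP in the gas phase for the nitro member, -1.5 kcal/mol, is lower than that for the methyl member, 5.7 kcal/mol.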